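`Cl[C:4](=[CH2:1])[CH:2]=[O:5].CCO[CH:6]=[CH2:9]>>CCO[C@H:6]1[CH2:1][C:4](Cl)=[CH:2][O:5][CH2:9]1`

`F[C:4](=[CH2:1])[CH:2]=[O:5].CCO[CH:6]=[CH2:9]>>CCO[C@@H:6]1[CH2:1][C:4](F)=[CH:2][O:5][CH2:9]1`

The two reactions drawn here belong to one class: read from left to right, each is a hetero-Diels-Alder reaction of a heterodiene with an alkene.

The two structures differ in one atom: the chloro member carries chlorine on C4 of the heterodiene, and the fluoro member carries fluorine on that carbon. Everything else in the drawings is shared, except that the products are drawn with opposite configurations at C6; the hand drawn is arbitrary, as each reaction gives both enantiomers. In each member the heterodiene is an unsaturated aldehyde, a chain of four atoms running from the methylene carbon C1 through C4 and the aldehyde carbon C2 to the oxygen O5, with double bonds at C1-C4 and C2-O5. The alkene is ethyl vinyl ether, whose double bond C6-C9 joins C6, the carbon bearing the ethoxy group, to the methylene end C9. Two bonds form in each member: C1-C6 and O5-C9. No bond breaks outright: C1-C4, C2-O5 and C6-C9 each drops to a single bond, and C4-C2 rises to a double bond. C4 itself forms no new bond; it is one of the two inner carbons of the heterodiene, directly bonded to C1, an end atom that takes up a new bond. Each product is a dihydropyran, a six-membered ring of C6, C1, C4, C2, O5 and C9, with the ethoxy group on C6 and the halogen on C4.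

For either member a barrier is the height above the separated molecules; the geometries come from the gas phase for both media; the numbers compared are electronic energies at B3LYP-D3(BJ)/def2-SVP; no lower barrier is named where the two lie within 1.0 kcal/mol. Each member's transition state is the exo one; the endo paths are not compared here. The barriers in the gas phase are 24.8 kcal/mol for the chloro member and 26.8 kcal/mol for the fluoro member; the chloro member's is the lower by 2.0 kcal/mol. The chloro member's barrier stands at 25.3 kcal/mol and the fluoro member's at 27.6 kcal/mol in a conductor-like polarizable continuum model of acetonitrile: the chloro member has the lower one, by 2.3 kcal/mol. Set against the gas phase, the conductor-like model of acetonitrile moves the chloro member's barrier by +0.5 kcal/mol and the fluoro member's by +0.8 kcal/mol; taken as the fluoro member's barrier less the chloro member's, the gap is +2.0 kcal/mol in the gas phase and +2.3 kcal/mol in the conductor-like model of acetonitrile, a move of 0.3 kcal/mol. Taking the counted pairs of the class together, 110 pairs of 138 reactions, the median size of a barrier's move is 1.0 kcal/mol, that of a gap's move 0.5 kcal/mol; 1.3 kcal/mol or less holds for eight of ten gaps; the order that is called in the gas phase, in 65 pairs, stands in the conductor-like model of acetonitrile in 63, is turned round in none and is too close to call in 2; this pair is among those counted. Where a further pair of the class comes in, what the gap is in the gas phase serves as the estimate in the conductor-like model of acetonitrile, and 1.3 kcal/mol is what eight of ten keep within; a single barrier is another matter: its median move, 1.0 kcal/mol, is at least twice the gap's, 0.5 kcal/mol; the 1.3 kcal/mol comes from the spread of the gaps' moves and holds nothing of the error of the continuum model. The gap of this pair moves by 0.3 kcal/mol, which lies within the 1.3 kcal/mol of eight in ten; the order of the two holds, with the chloro member the lower in the gas phase as in the conductor-like model of acetonitrile.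

How often such an estimate holds was counted on some computed cases of the class; for further cases it may hold less often.

The gas-phase barriers are better taken from ωB97M-V/def2-TZVP, which on the same geometries gives 32.1 kcal/mol for the chloro member and 34.8 kcal/mol for the fluoro member.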